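`CC(C)O/C=[C:8]1/[CH2:6][C:9](=O)[O:5]1`

Two bonds have to be broken, C6-C9 and O5-C8, in the reaction `CC(C)O/C=[C:8]1/[CH2:6][C:9](=O)[O:5]1>>CC(C)OC=[C:8]=[CH2:6].O=[C:9]=[O:5]`. The step drawn here, read from left to right, is a loss of carbon dioxide from a 4-alkylidene beta-lactone to an allene. The reactant `CC(C)O/C=[C:8]1/[CH2:6][C:9](=O)[O:5]1` has a four-membered ring of C8, C6, C9 and O5. C8 carries the ring oxygen O5, the methylene carbon C6 and an exocyclic double bond to a methine carbon, and that methine carbon bears an isopropoxy group through its oxygen. C6 is a methylene group between C8 and the carbonyl carbon C9. C9 holds the exocyclic carbonyl oxygen and a single bond to O5, the ester linkage of the lactone. C6-C9 and O5-C8 are opposite edges of the ring, and their breaking gives two molecules, `[CH2:6]=[C:8]=COC(C)C` and `O=[C:9]=[O:5]`. In the allene, C6-C8 rises to a double bond: C8 stands between two double bonds, and C6 is a terminal methylene end. In the carbon dioxide, C9-O5 rises to a double bond, and C9 bears two double bonds to oxygen. Barriers from the reactant at its lowest located minimum, in electronic energy, in the gas phase, on geometries optimised at B3LYP-D3(BJ)/def2-SVP. At B3LYP/def2-SVP this step's barrier is 48.3 kcal/mol, at B3LYP-D3(BJ)/def2-SVP 47.5 kcal/mol: a move by -0.8 kcal/mol. Over 60 steps of the class, computed alike, that change has a median of -0.8 kcal/mol; its middle eight tenths run from -1.4 kcal/mol to -0.4 kcal/mol: this step lies inside that span. For a next step computed alike expect the barrier at B3LYP-D3(BJ)/def2-SVP within 0.6 kcal/mol of its barrier at B3LYP/def2-SVP plus the class's median: the sum lay that near in eight of ten or more of the steps counted. With nothing added this step's barriers at B3LYP/def2-SVP and at B3LYP-D3(BJ)/def2-SVP lie 0.8 kcal/mol apart; once the median is added the distance is 0.0 kcal/mol (the sum: 47.5 kcal/mol): within the allowance. This step is one of the 60 steps counted.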